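As a bench chemist I start with what hangs on the reacting atoms in `[H]/N=[C:1](\N)[CH2:5][C:4](N)=[O:3]>>[H]/N=[C:1](\N)[O:3][C:4](N)=[CH2:5]`: C1 carries two nitrogens, an imine nitrogen with its hydrogen and an amino group, while C4 carries an amino group and the carbonyl oxygen O3, and the methylene carbon C5 stands between C1 and C4.

A class means here the same pattern of bonds that form, break or change their order, between the same elements; its members are steps of two public data sets, computed anew.

The reactant is an open chain of three carbons: an amidine at C1, a primary amide at C4, and C5 joining the two. There is no ring in either drawing and no formal charge on either side. The reacting atoms are four: C1, C5, C4 and O3. The three nitrogens stay where they are, on the same carbons, and every hydrogen stays on its atom, so C5 keeps both of its hydrogens through the step.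

The change is a swap of partners at C1. C1-C5 breaks and C1-O3 forms, so the amidine carbon gives up its link to the methylene carbon and takes the amide oxygen in its place. C4-O3 drops to a single bond, and C4-C5 rises to a double bond. At the saddle point the reacting atoms form a ring of four atoms.

What is new in the product is an oxygen bridge and a carbon-carbon double bond. O3 now links C1 and C4, C1 bears its two nitrogens and O3, C4 bears its amino group and O3, and C5 is a methylene end double-bonded to C4.

Barriers from the minimum at the reactant end of the path, in electronic energy, in the gas phase, on geometries optimised at B3LYP-D3(BJ)/def2-SVP. This step's barrier reads 83.6 kcal/mol at M06-2X/def2-TZVP and 82.7 kcal/mol at ωB97M-V/def2-TZVP, a move by -0.9 kcal/mol. Of its class 241 steps are computed alike: for them that move has a median of -0.4 kcal/mol, and eight of ten lie between -1.3 kcal/mol and +0.7 kcal/mol: this step lies inside that span. A small median move, -0.4 kcal/mol: what counts on a next step of this class computed alike is the allowance, 1.1 kcal/mol around the barrier at M06-2X/def2-TZVP with the median added: it held in eight of ten or more of these steps. For this step the sum is 83.2 kcal/mol and the barrier at ωB97M-V/def2-TZVP 82.7 kcal/mol: 0.5 kcal/mol apart, within the allowance; with nothing added the two barriers lie 0.9 kcal/mol apart; this step is itself among the 241 steps counted.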